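In `C/[N+:5]([CH2-:7])=[CH:3]/C#N.C1[CH:2]=[CH:8]1>>C[N:5]1[CH2:7][C@H:8]2C[C@H:2]2[C@@H:3]1C#N`, a cyano group sits on C3, a methyl group sits on N5, and an unlabelled methylene carbon stands next to both C2 and C8, closing their three-membered ring.

As drawn, from left to right, this step is a 1,3-dipolar cycloaddition of an azomethine ylide to an alkene.

The ylide `[CH2-:7]/[N+:5](C)=[CH:3]\C#N` is an open chain whose three reacting-end atoms run C7, N5, C3. N5 carries the formal positive charge, with a double bond to C3 and a single bond to C7, besides its methyl group. C7 is a methylene end with the formal negative charge, and C3 bears one hydrogen beside the cyano group. The partner `[CH:8]1=[CH:2]C1` is a small ring in which C2 and C8 share the double bond; each of these two carbons bears one hydrogen, and the third ring atom bears two.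

Two bonds form between the molecules: C3-C2 forms at one end of the chain, and C7-C8 forms at the other. C2-C8 drops to a single bond, and no bond breaks as drawn. N5 stays bonded to both ends of the chain, and the methylene carbon of the small ring stays bonded to C2 and C8.

The product `C[N:5]1[CH2:7][C@H:8]2C[C@H:2]2[C@@H:3]1C#N` holds a new five-membered ring of N5, C7, C8, C2 and C3, fused at C2-C8 to the three-membered ring. N5 now bears three single bonds and the structure carries neutral atoms throughout. C3, C2 and C8 are drawn as stereocentres, with the cyano group on C3 beside the ring nitrogen.

The geometries come from B3LYP-D3(BJ)/def2-SVP; the barriers, electronic energies in the gas phase, count from the complex of the two partners. A complex of the two molecules lies 6.0 kcal/mol below them at B3LYP-D3(BJ)/def2-SVP, and the saddle point 4.5 kcal/mol below them: counted from the separated molecules the barrier would be negative, so the barriers here count from the complex. Keep basis-set superposition in mind: with a double-zeta basis, partners that sit close use each other's basis functions, so the complex and the saddle point both come out a few kcal/mol too low relative to the separated molecules. +1.1 kcal/mol: by so much this step's barrier moves from B3LYP-D3(BJ)/def2-SVP, 1.5 kcal/mol, to ωB97M-V/def2-TZVP, 2.6 kcal/mol. The class's own record, 308 steps computed alike: a median move of +1.5 kcal/mol, eight of ten from +0.4 kcal/mol to +2.5 kcal/mol: this step lies inside that span. A next step of this class computed alike: its barrier at B3LYP-D3(BJ)/def2-SVP plus the class's median, give or take 1.1 kcal/mol, is what to expect at ωB97M-V/def2-TZVP: it held in eight of ten or more of these steps. For this step too the sum came within the allowance: 3.0 kcal/mol, 0.4 kcal/mol from its barrier at ωB97M-V/def2-TZVP; taken as it is, the barrier at B3LYP-D3(BJ)/def2-SVP misses that at ωB97M-V/def2-TZVP by 1.1 kcal/mol; this step is itself among the 308 steps counted.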